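Student: How high is the barrier for opening this ring, and what does the saddle point look like?

Let us start with what the forecaster could see and what was hidden from it. It had the two drawn structures, the list of bonds that change, and the question; every computed number was hidden. The reactant `[H]/N=[C:8]1\[CH:4]=[N:2][C:5]#[C:9][CH2:1]1` is a six-membered ring whose atoms run C8, C4, N2, C5, C9, C1. C5 and C9 are drawn with a triple bond between them inside the ring, C4 and N2 share a double bond, C1 is a methylene group, and C8 carries an imine nitrogen outside the ring. The product `N=[C:8]=[CH:4][N:2]=[C:5]=[C:9]=[CH2:1]` is an open chain. Only C1-C8 breaks. In the drawings C8-C4 rises to a double bond, C4-N2 drops to a single bond, N2-C5 rises to a double bond, C5-C9 drops to a double bond, and C1-C9 rises to a double bond, so that C1 ends the chain as a terminal methylene.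

From that alone the forecaster reasoned that a triple bond bent into so small a ring should leave the reactant high in energy. The opening was therefore expected to release a great deal of energy. The forecaster inferred that the saddle point would be early, and that the breaking bond would be stretched only a short way beyond its starting length. It reasoned that turning the methylene hydrogens and the imine nitrogen into their new positions would cost next to nothing. The forecaster thought that the imine on C8 should ease the loosening of the sigma bond. The barrier was accordingly expected to be small.

Now to the calculation, beginning with geometry. The optimised saddle point has a single imaginary frequency of 507i cm-1, the reacting atoms form a ring of six atoms there, and the path runs in one stage. The bond to follow is the one that breaks. The path begins with C1-C8 at 1.56 Å at the reactant end of the path, and the saddle point has C1-C8 at 2.31 Å at the transition state. On that distance: the forecast of 1.95 Å for C1-C8 is 0.36 Å shorter than the calculated value.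

A length says where the atoms are; how the bonding has shifted needs another quantity. Here bond orders are Wiberg bond orders in the IAO basis and charges are IAO charges. The saddle point shows a C1-C8 bond order of 0.40 at the transition state, and C1-C8 stands at 62% of its change in bond order. Around the ring the calculation finds a C8-C4 bond order of 1.32, a C4-N2 bond order of 1.47 and an N2-C5 bond order of 1.46. On the other side stand a C5-C9 bond order of 2.20 and a C1-C9 bond order of 1.45. As for the place of the saddle point along the path, the blind forecast that the transition state would be early does not hold: the saddle point is late.

The two ends of the breaking bond can also be asked about charge. C8 appears as C8 with a charge of 0.13 e at the reactant end of the path and C8 with a charge of 0.13 e at the transition state. For the methylene carbon there is C1 with a charge of -0.23 e at the reactant end of the path and C1 with a charge of -0.25 e at the transition state.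

That leaves the energies, and a convention is needed: barriers are counted from the minimum at the reactant end of the path; unless something else is named they are given in electronic energy, in the gas phase, at B3LYP-D3(BJ)/def2-SVP. Between the ring and the chain lies a reaction energy in electronic energy between the minima at the two ends of the path at B3LYP-D3(BJ)/def2-SVP in the gas phase that comes to -21.6 kcal/mol. The climb to the saddle point is a barrier in electronic energy above the minimum at the reactant end of the path at B3LYP-D3(BJ)/def2-SVP in the gas phase that comes to 34.5 kcal/mol. The blind forecast of 12.0 kcal/mol for the barrier in electronic energy above the minimum at the reactant end of the path at B3LYP-D3(BJ)/def2-SVP in the gas phase lies 22.5 kcal/mol under the calculated value.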